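How high is the barrier when this molecule swings one of its rings past the other? Let us leave the figure for the end and begin with the drawing: `c1(CCl)c2CCS(=O)([O:7][c:8]2[n:6](-[c:1]2[cH:2]ccc[c:9]2[Cl:3])[n:4]1)=O`.

The source of the structures and energies is a neural network potential, OrbMol v2.

Start with the five-membered ring, which holds the neighbouring nitrogens N4 and N6. A chloromethyl group sits on the carbon next to N4. A six-membered ring, carrying a sulfonyl group, a pair of methylene groups and the ring oxygen O7, is fused along the far edge. N6 carries a benzene ring through C1. Nothing bonds or breaks in this motion, and the start and the end are drawn alike. The bond N6-C1 joins the rings and serves as the axis of the turn.

The motion is a rotation around the bond that joins two aromatic rings, by way of the flat form.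

Of the four atoms beside the axis, N4 is bare, C8 belongs to a fused ring, C2 bears a hydrogen and C9 bears a chlorine.

That gives us several questions to carry along the path. Which atom meets which at the transition state? How far does one ring stand from the other at each stage? Which atoms come nearest as the edges go by? Does the axis itself give way? Where does the end sit against the start?

Take the shape first. At the transition state C8 faces C2 and N4 faces C9. The torsion C8-N6-C1-C9 is -179° at the transition state. The twist of one ring against the other is about 60° before the turn, 0° at the transition state and about 80° after the turn. Where C8 passes C2, the nearest approach is O7···H2 at 2.06 Å, and where N4 passes C9, the nearest approach is N4···Cl3 at 2.84 Å. N6-C1 runs from 1.42 Å through 1.43 Å at the saddle point to 1.42 Å, and the angle N6-C1-C2 passes from 119° through 119° at the transition state to 120°.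

Those are the geometries, and the energies come from the same calculation.

The potential mimics ωB97M-V in def2-TZVPD.

Now for the figure you asked about.

Numbers mean gas-phase electronic energy, measured from the starting form.

The path from the start up to the saddle point carries an 8.9 kcal/mol barrier.

The barrier is that of one initial conformer.

The end lies at 0.8 kcal/mol against the start, which counts as level.

A second flat form, C8 beside C9, was left out.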